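`COC(=O)[N:8]=[N+:6]=[N-:5].CC(=O)N(C)[CH:9]=[CH2:7]>>COC(=O)[N:8]1[N:6]=[N:5][C@H:9](N(C)C(C)=O)[CH2:7]1`

`COC(=O)[N:8]=[N+:6]=[N-:5].O=C[CH:9]=[CH2:7]>>COC(=O)[N:8]1[N:6]=[N:5][C@@H:9](C=O)[CH2:7]1`

Taken from left to right as drawn, each of the two reactions is a 1,3-dipolar cycloaddition of an azide to an alkene.

What stays the same in both members is the azide on the left-hand side: a chain of three nitrogen atoms, N8, N6 and N5, with a methoxycarbonyl group on N8. Its partner on the left-hand side of each member is an alkene whose methylene carbon C7 is double-bonded to C9. The right-hand side of each member is a single molecule, a five-membered ring of N8, N6, N5, C9 and C7. This ring has two bonds that the left-hand side lacks: N8-C7 forms and N5-C9 forms. The double bond N8-N6 drops to a single bond, and the double bond C7-C9 drops to a single bond. No pair of atoms bonded on the left-hand side is left unbonded on the right-hand side. The formal charges on N6 and N5 are gone. The one group that is changed stands on C9: in the acetyl(methyl)amino member, C9 bears a nitrogen carrying a methyl and an acetyl group; in the formyl member, it bears the carbon of a formyl group. On the left-hand side this group sits on an alkene carbon, and on the right-hand side on the ring carbon bonded to N5 and C7: on each side, directly on an atom whose bonds change.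

At neither level is a structure relaxed again: reactants and products stand as optimised at B3LYP-D3(BJ)/def2-SVP; what is compared throughout is the electronic reaction energy in the gas phase; for both members the reaction energy is taken between the separate, relaxed molecules of the two sides, right-hand side less left-hand side; two reaction energies within 1.0 kcal/mol of each other are too close to call; otherwise the more negative one is named as the lower.

Taken at M06-2X/def2-TZVP, the reaction energy is -23.7 kcal/mol in the acetyl(methyl)amino member's case and -25.1 kcal/mol in the formyl member's; the two differ by 1.4 kcal/mol, with the formyl member the lower.

For the reaction energy at ωB97M-V/def2-TZVP the calculation returns -27.3 kcal/mol for the acetyl(methyl)amino member and -27.6 kcal/mol for the formyl member, 0.3 kcal/mol from each other: no lower member is named.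

The difference, the formyl member's reaction energy less the acetyl(methyl)amino member's, is itself a reaction energy: that of a formal exchange, the formyl member's reaction run forwards and the acetyl(methyl)amino member's run backwards.

From M06-2X/def2-TZVP to ωB97M-V/def2-TZVP, -3.6 kcal/mol is the shift of the acetyl(methyl)amino member's reaction energy and -2.5 kcal/mol that of the formyl member's; the difference between the two changes by 1.1 kcal/mol, from -1.4 kcal/mol to -0.3 kcal/mol.

Within the class (837 counted pairs from 758 reactions), one reaction energy shifts by 3.3 kcal/mol and a pair's difference by 0.2 kcal/mol (median sizes); in eight pairs out of ten the difference changes by 0.4 kcal/mol at most; for the 538 pairs that can be ranked at M06-2X/def2-TZVP, the ranking at ωB97M-V/def2-TZVP is the same in 514, reversed in none and too close to call in 24; the pairs counted for the class include this pair.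

If a further pair from the class is to be judged, estimate the difference at ωB97M-V/def2-TZVP by the one at M06-2X/def2-TZVP; eight times out of ten the two lie within 0.4 kcal/mol; the lower member stays the lower in 514 of 538 pairs that can be ranked; for a single reaction energy the median shift is 3.3 kcal/mol: at least twice a difference's 0.2 kcal/mol; the accuracy of either level is not what these counts test.

This pair's own difference changes by 1.1 kcal/mol between the two settings, outside the rule's 0.4 kcal/mol; at M06-2X/def2-TZVP the lower reaction energy belongs to the formyl member; at ωB97M-V/def2-TZVP the call is too close.

How often such an estimate holds was counted on some computed cases of the class; for further cases it may hold less often.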